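`C=[CH:7]C.[H]/N=[C:5](/C)[N:1](C)N`

Four bonds are at stake, C5-C7, N1-H7, C7-H7 and N1-C5, in this reaction: `C=[CH:7]C.[H]/N=[C:5](/C)[N:1](C)N>>C[NH:1]N.[H]/N=[C:5](/C)[C:7](=C)C`. The class of this step gathers steps that start from two molecules, drawn from a public data set and recomputed at one level, in each of which, as here, a carbon-carbon bond forms, a hydrogen-nitrogen bond forms, a carbon-hydrogen bond breaks and a carbon-nitrogen bond breaks. In the steps of one class the same bonds change and the same ones share an atom; the members have at most 10 non-hydrogen atoms. One molecule is propene, and its reacting atom is the middle carbon of the alkene. That carbon, C7, carries a methyl group, a double bond to a terminal methylene carbon, and the hydrogen H7. The other molecule is an amidine with an extra amino group on one nitrogen. Its carbon C5 carries a methyl group, a double bond to a nitrogen bearing one hydrogen, and a single bond to N1. N1 carries a methyl group and the amino group, and has no hydrogen of its own as drawn. On the propene side, C7-H7 breaks. On the amidine side, N1-C5 breaks. At the saddle point C5, C7, H7 and N1 make up a ring of four atoms. In the products, C5-C7 is a new bond: it links the imine carbon C5 to C7, which now bears C5, its methyl group and its methylene carbon. N1-H7 is the other new bond, and it gives methylhydrazine, with N1 bearing methyl, amino and the former H7. One level throughout, B3LYP-D3(BJ)/def2-SVP, gas phase, geometries and harmonic frequencies included; in this class two molecules meet at the saddle point; each barrier is taken from the separated molecules. To the electronic barrier is added the change in zero-point energy, the energy that a molecule's vibrations keep even at absolute zero. The electronic barrier of this step, 74.4 kcal/mol, becomes 72.8 kcal/mol with zero-point energy: the correction amounts to -1.6 kcal/mol. Counted over 130 of the class's steps, the correction has a median of -1.6 kcal/mol; the middle four fifths reach from -2.6 kcal/mol to -0.4 kcal/mol; the step told here lies inside that range. Taking 1.6 kcal/mol off the electronic barrier of each of these steps gave the one with zero-point energy to within 1.2 kcal/mol in at least four cases in five: the margin to keep. On this step the rule predicts 72.8 kcal/mol, the calculation finds 72.8 kcal/mol, 0.0 kcal/mol away, inside the margin.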